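Start with what is drawn. The azide is `O=S(=O)(c1ccccc1)[N:3]=[N+:4]=[N-:1]`, and the alkene is `CC(=O)O[CH:5]=[CH2:9]`. On the azide, the phenylsulfonyl group sits directly on N3, N4 stands in the middle, and N1 is the unsubstituted terminal nitrogen. On the alkene, the acetoxy oxygen sits on C5, and C9 is an unsubstituted methylene end. What can these two molecules do with each other? Either end of the azide can bond to either end of the double bond. You have a fork, with two ways to close a ring of five atoms.

Here is one way: `O=S(=O)(c1ccccc1)[N:3]=[N+:4]=[N-:1].CC(=O)O[CH:5]=[CH2:9]>>CC(=O)O[C@@H:5]1[N:3](S(=O)(=O)c2ccccc2)[N:4]=[N:1][CH2:9]1`. N3-C5 forms and N1-C9 forms, and you arrive at `CC(=O)O[C@H]1CN=NN1S(=O)(=O)c1ccccc1`. This is the substituted carbon at substituted nitrogen path. Here is the other way: `O=S(=O)(c1ccccc1)[N:3]=[N+:4]=[N-:1].CC(=O)O[CH:5]=[CH2:9]>>CC(=O)O[C@H:5]1[N:1]=[N:4][N:3](S(=O)(=O)c2ccccc2)[CH2:9]1`. N3-C9 forms and N1-C5 forms, and you arrive at `CC(=O)O[C@@H]1CN(S(=O)(=O)c2ccccc2)N=N1`. This is the substituted carbon at terminal nitrogen path.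

What can be expected from the structures alone? The forecaster reasoned that the sulfonyl group would pull electron density out of the azide. It reasoned that the azide would then act as the electrophilic partner. The forecaster expected that the oxygen on C5 would push density into the double bond. The forecaster thought that the filled orbital of the alkene would be largest on C9. It thought that the empty orbital of the azide would be concentrated on N1. The forecaster expected that the best match would join N1 to C9 and N3 to C5. The forecaster expected that the substituted carbon at substituted nitrogen path would have the lower barrier. The forecaster guessed a figure for the gap as well.

The level is ωB97M-V/def2-TZVP//B3LYP-D3(BJ)/def2-SVP in the gas phase and the energies are given in electronic energy, unless something else is named; a barrier is counted from the separated molecules. The blind forecast that the substituted carbon at substituted nitrogen path would have the lower barrier holds: the barrier in electronic energy above the separated molecules at ωB97M-V/def2-TZVP//B3LYP-D3(BJ)/def2-SVP in the gas phase on the substituted carbon at substituted nitrogen path, 16.9 kcal/mol, is lower than that on the substituted carbon at terminal nitrogen path, 22.1 kcal/mol. On the size of that gap, the blind forecast of 4.0 kcal/mol for the gap by which the substituted carbon at substituted nitrogen path would lie below the other, both barriers taken in electronic energy above the separated molecules at ωB97M-V/def2-TZVP//B3LYP-D3(BJ)/def2-SVP in the gas phase, came out 1.2 kcal/mol too small, which counts as a hit.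

Now follow each path to its transition state. Take the pairing of N3 with C5 and N1 with C9. The optimised structure has N3-C5 at 2.23 Å and N1-C9 at 2.02 Å at the transition state of the substituted carbon at substituted nitrogen path. Now take the other pairing. There the calculation finds N3-C9 at 2.12 Å and N1-C5 at 2.17 Å at the transition state of the substituted carbon at terminal nitrogen path.

Where does that leave the fork? The substituted carbon at substituted nitrogen path is favoured over the substituted carbon at terminal nitrogen path, of the paths computed. Put as a distance between the two barriers, the barrier in electronic energy above the separated molecules at ωB97M-V/def2-TZVP//B3LYP-D3(BJ)/def2-SVP in the gas phase of the substituted carbon at terminal nitrogen path lies 5.2 kcal/mol above that of the substituted carbon at substituted nitrogen path.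

What sets the two transition states apart? Begin with the forming bonds. By bond order is meant the Wiberg bond order in the IAO basis, at B3LYP-D3(BJ)/def2-SVP. How far have those bonds come? The mean share of their change in bond order that the two forming bonds have made at the transition state of the substituted carbon at substituted nitrogen path, 36%, and that at the transition state of the substituted carbon at terminal nitrogen path, 35%, are about the same. And what about the balance within each pair? The synchronicity at the transition state of the substituted carbon at substituted nitrogen path, 0.76, is smaller than that at the transition state of the substituted carbon at terminal nitrogen path, 0.99. Bond by bond, at the transition state of the substituted carbon at substituted nitrogen path, N1-C9 is further along than N3-C5. N1-C5 and N3-C9 are about equally far along at the transition state of the substituted carbon at terminal nitrogen path. As to position along the reaction, the transition state is early in both paths.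

What about the two ring products? For these, the reaction energy in electronic energy between the separate, relaxed molecules of the two sides at ωB97M-V/def2-TZVP//B3LYP-D3(BJ)/def2-SVP in the gas phase on the substituted carbon at terminal nitrogen path, -29.6 kcal/mol, is higher than that on the substituted carbon at substituted nitrogen path, -31.7 kcal/mol. One more pair of barriers remains for you to read. The barrier in electronic energy above the separated molecules at B3LYP-D3(BJ)/def2-SVP in the gas phase on the substituted carbon at terminal nitrogen path, 15.0 kcal/mol, is higher than that on the substituted carbon at substituted nitrogen path, 8.1 kcal/mol.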